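Look first at what is drawn. The two ketenes are `O=[C:4]=[CH:5]Cl`, the chloro member, and `O=[C:4]=[CH:5]F`, the fluoro member, and each meets the same aldehyde, `CC(C)OC[CH:7]=[O:1]`. What sits on the reacting atoms? On the ketene, C4 is the central carbon and carries its oxygen, while C5 at the end carries one hydrogen and the halogen. On the aldehyde, C7 carries one hydrogen and a methylene group with the isopropoxy group behind it, and O1 is the carbonyl oxygen. Where, then, is the change? It stands directly on C5, an atom that gains a bond, and C4 is its neighbour. Two bonds form, C5-C7 and C4-O1. C5-C4 and C7-O1 each drop to a single bond. You can draw the outcome yourself: `CC(C)OC[C@H]1OC(=O)[C@@H]1Cl` on the chloro side and `CC(C)OC[C@H]1OC(=O)[C@@H]1F` on the fluoro side, each with a four-membered ring.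

What would you expect from the drawings alone? The forecaster reasoned that both halogens would pull electron density through the sigma framework and make C4 more electrophilic. It reasoned that O1 would attack C4 and leave negative charge building on C5. The forecaster thought that fluorine would push pi density toward C4 and blunt that electrophilicity. It expected the tight lone pairs of fluorine to repel the charge on C5. It expected chlorine to spread that charge into its diffuse valence shell. The forecaster concluded that the chloro member would have the lower barrier. It reasoned that the pull on C4 would partly offset the difference, and it guessed a figure for the gap.

Energies are given in electronic energy at ωB97M-V/def2-TZVP//B3LYP-D3(BJ)/def2-SVP in the gas phase, unless something else is named, and a barrier is counted from the separated molecules. First the direction: the blind forecast that the chloro member would have the lower barrier does not hold: the barrier in electronic energy above the separated molecules at ωB97M-V/def2-TZVP//B3LYP-D3(BJ)/def2-SVP in the gas phase for the fluoro member, 10.9 kcal/mol, is lower than that for the chloro member, 15.4 kcal/mol. The blind forecast of 2.0 kcal/mol for the gap by which the chloro member would lie below the other, both barriers taken in electronic energy above the separated molecules at ωB97M-V/def2-TZVP//B3LYP-D3(BJ)/def2-SVP in the gas phase, came out 6.5 kcal/mol too large. In the calculation, with chlorine on C5 in place of fluorine, the barrier in electronic energy above the separated molecules at ωB97M-V/def2-TZVP//B3LYP-D3(BJ)/def2-SVP in the gas phase of the chloro member lies 4.5 kcal/mol above that of the fluoro member.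

Now to each transition state. What do you ask first? The halogen stands on C5. The bond to look at is C5-C7, then C4-O1, and then how evenly the two run. By bond order is meant the Wiberg bond order in the IAO basis, at B3LYP-D3(BJ)/def2-SVP. The two members are about the same in the mean share of their change in bond order that the two forming bonds have made, the share of its change in bond order that C5-C7 has made, the share of its change in bond order that C4-O1 has made and the synchronicity, all at the transition state. Where on the path do these saddle points stand? The transition state is early in both members. And where does the step end, once the ring is closed? The reaction energy in electronic energy between the separate, relaxed molecules of the two sides at ωB97M-V/def2-TZVP//B3LYP-D3(BJ)/def2-SVP in the gas phase for the chloro member, -40.8 kcal/mol, is higher than that for the fluoro member, -47.5 kcal/mol. Last, look at the barriers once again: the barrier in electronic energy above the separated molecules at B3LYP-D3(BJ)/def2-SVP in the gas phase for the chloro member, 11.2 kcal/mol, is higher than that for the fluoro member, 6.8 kcal/mol.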